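Which groups sit at the reacting atoms of `Fc1c(F)c(F)c(/[N:8]=[CH:7]/[CH:2]=[N+:6]=[N-:4])c(F)c1F>>Fc1c(F)c(F)c(-[n:8]2[n:4][n:6][cH:2][cH:7]2)c(F)c1F`? The imine nitrogen N8 carries a pentafluorophenyl ring, attached through the one ring carbon that bears no fluorine. The diazo end N4 is a terminal nitrogen with a formal minus charge, and N6 beside it bears a formal plus charge. Each of the carbons C7 and C2 carries one hydrogen.

As drawn, from left to right, this step is a ring closure of an alpha-diazoimine to a 1,2,3-triazole.

What is the molecule on the left? It is an open chain of five atoms, N8, C7, C2, N6 and N4, with the imine at N8 and C7 and the diazo group at C2, N6 and N4. N8 and N4 are the two ends of that chain.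

What is the molecule on the right? It is again a single molecule, now with a five-membered ring made of N8, N4, N6, C2 and C7: three nitrogens in a row and two carbons. No atom of it carries a formal charge.

Which bonds are new, and which are gone? N8-N4 forms and closes the ring. It is the one new bond on the product side, and no bond is lost outright.

What becomes of the imine double bond? With the ring written in localised double bonds, N8-C7 drops to a single bond, as does C2-N6, and C7-C2 rises to a double bond.

In this class one molecule becomes another; a reaction energy here is the product side's energy less the reactant side's, taken between the reactant and the product, each at its lowest located minimum; everything here is at B3LYP-D3(BJ)/def2-SVP in the gas phase, the geometries and harmonic frequencies too; 298.15 K, every species an ideal gas at 1 atm.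

A correction of +3.2 kcal/mol leads from this step's reaction energy of -12.3 kcal/mol in electronic energy to -9.1 kcal/mol in free energy.

Of this correction +1.1 kcal/mol is zero-point energy and thermal enthalpy and +2.1 kcal/mol the entropy term.

Taking every class together, over 14,077 computed steps in which one molecule becomes another, none larger than 26 non-hydrogen atoms, the middle one of the corrections is 0.0 kcal/mol; four in five stay between -1.7 kcal/mol and +2.8 kcal/mol; a step of an unknown class can go by its electronic reaction energy alone, give or take 2.8 kcal/mol.

Set apart as this class, 92 counted steps show a median correction of +3.1 kcal/mol, with +2.3 kcal/mol to +3.7 kcal/mol for four in five; this step's own correction lies inside that range.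

The class's rule gives a further step's reaction energy in free energy as its electronic reaction energy plus 3.1 kcal/mol, give or take 0.8 kcal/mol, as far as that range reaches from the median; both margins are on the correction between the two kinds of energy, neither on the level's own error.

Worked on this step, the rule by the count of molecules keeps -12.3 kcal/mol; computed: -9.1 kcal/mol; 3.2 kcal/mol apart, outside the count's margin of 2.8 kcal/mol.

By the class's rule the estimate is -12.3 kcal/mol plus 3.1 kcal/mol, or -9.2 kcal/mol: a gap of 0.1 kcal/mol to the computed -9.1 kcal/mol, inside that rule's margin of 0.8 kcal/mol; the nearer estimate is the class's.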